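`COC(=O)C[C@:9]12[N:6]=[N:7][C@H:1]([N:3]=[N:4]1)[CH:10]=[C:8]2C`

You have two bonds to watch, C9-N4 and N3-C1, in this reaction: `COC(=O)C[C@:9]12[N:6]=[N:7][C@H:1]([N:3]=[N:4]1)[CH:10]=[C:8]2C>>COC(=O)C[c:9]1[n:6][n:7][cH:1][cH:10][c:8]1C.[N:3]#[N:4]`. The step drawn here, read from left to right, is a retro-Diels-Alder loss of dinitrogen from the bicyclic adduct of an azine and an alkyne. What does the left side hold? It holds one molecule, `COC(=O)C[C@:9]12[N:4]=[N:3][C@H:1]([CH:10]=[C:8]1C)[N:7]=[N:6]2`, a bicyclic molecule with two bridgehead carbons, C9 and C1, joined by three bridges of two atoms each: N6 and N7, N4 and N3, C8 and C10. What stands on those bridgeheads? C9 carries a methylene group that leads on to a methyl ester, and C1 carries a hydrogen. On the right you find two molecules. One is dinitrogen, `[N:3]#[N:4]`, made of N3 and N4. The other is `COC(=O)C[c:9]1[n:6][n:7][cH:1][cH:10][c:8]1C`, a six-membered ring with two adjacent nitrogen atoms. Its ring comes from the two bridges that remain, N6 and N7 on one side and C8 and C10 on the other. Which bonds are gone? C9-N4 breaks and N3-C1 breaks. Which bonds are new? No new bond joins two atoms that were apart on the left. The changes lie in bonds already there: N4-N3 rises to a triple bond; C9-N6, C9-C8, C1-N7 and C1-C10 gain double-bond character; N7-N6 and C8-C10, drawn double on the left, give up theirs. Both reaction energies are taken between the separate, relaxed molecules of the two sides, the reactant side's energy being taken off the product side's; energies, geometries and harmonic frequencies alike come from B3LYP-D3(BJ)/def2-SVP, gas phase; in this class one molecule becomes two; free energies are for ideal gases at 298.15 K, each species at 1 atm; the entropy term of a correction is minus that temperature times the change of entropy, so a loss of entropy gives it a plus sign. A correction of -13.7 kcal/mol leads from this step's reaction energy of -60.1 kcal/mol in electronic energy to -73.8 kcal/mol in free energy. -12.8 kcal/mol is the entropy term by itself: splitting one molecule into two trades vibration for translation and rotation; the remaining -0.9 kcal/mol of the correction comes from zero-point energy and thermal enthalpy. Class aside, over 8,900 computed steps in which one molecule becomes two, none larger than 27 non-hydrogen atoms, the corrections have their median at -15.2 kcal/mol; -17.1 kcal/mol to -13.4 kcal/mol holds four in five; without a class to go by, the rule by the count of molecules gives the estimate: the electronic reaction energy less 15.2 kcal/mol, with a margin of 1.9 kcal/mol. The margin is too narrow for some kinds of splitting, though, which take off about 18 kcal/mol. The 54 steps counted for this class have their median correction at -13.4 kcal/mol, and four in five of the corrections lie between -14.3 kcal/mol and -13.1 kcal/mol; the step told here stands inside that range. The class's rule gives a further step's reaction energy in free energy as its electronic reaction energy less 13.4 kcal/mol, and its margin is 0.9 kcal/mol (how far that range reaches from its median: at least four in five of the counted steps stay within that margin); both margins are on the correction between the two kinds of energy, neither on the level's own error. This step by the count of molecules: -75.3 kcal/mol, against -73.8 kcal/mol from the calculation, a gap of 1.5 kcal/mol, inside the count's margin of 1.9 kcal/mol. The class's rule on this step: -60.1 kcal/mol less 13.4 kcal/mol gives -73.5 kcal/mol, which lies 0.3 kcal/mol from the computed -73.8 kcal/mol, inside the class's margin of 0.9 kcal/mol; the nearer estimate is the class's.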